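`n1cc(-c2cc3COCc3c(c2)NC(=O)[CH2:6][N:1]2[CH2:4][CH2:8][N:3]([CH2:5][CH2:2]2)[CH:7](C)C)cc(NS(=O)(=O)C)c1OC`

An isopropyl group hangs on N3 through its methine carbon C7, and on N1 sits the methylene C6, which leads through an amide to a fused ring system and on to a pyridine. You asked how the ring carrying those groups moves and what the move costs. Here is the molecule: `n1cc(-c2cc3COCc3c(c2)NC(=O)[CH2:6][N:1]2[CH2:4][CH2:8][N:3]([CH2:5][CH2:2]2)[CH:7](C)C)cc(NS(=O)(=O)C)c1OC`. The moving part is the ring C4-C8-N3-C5-C2-N1, with N1 and N3 facing each other across it and carbons on both sides between them. The motion is a piperazine ring passing out of its chair. C7 on N3 is equatorial and C6 on N1 is equatorial in the starting chair. The origin of both energies and geometries is OrbMol v2, a neural network potential.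

The forecaster, holding only the drawing and the motion, treated the ring much like a saturated carbon ring of the same size, with nitrogens that made the climb slightly easier. Its carbon-nitrogen bonds were shorter and tightened the ring, but each nitrogen carried a lone pair in place of a second substituent, which removed some eclipsing and flagpole contacts, and the torsional cost of flattening one end was taken to set the barrier. The isopropyl group, the bulkier substituent, was pictured staying pseudo-equatorial in the twist-boat with its methine hydrogen turned toward the ring, adding only a small penalty through gauche contacts with C8 and C5. The flexible arm on N1 was given a weak contact from its amide hydrogen back to the N1 lone pair, and that contact was thought to largely survive as N1 adjusted its pyramid and the arm rotated, altering the energy difference only slightly. The aryl, fused ring and pyridine portion was counted a distant spectator. Residual eclipsing and a poorer relationship between the nitrogen lone pairs made the twist-boat, in this view, a true but shallow minimum some way above the chair.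

Now the calculation, beginning with the shape. The ring begins as a chair and ends as a twist-boat. The ring's puckering amplitude goes from 0.59 Å in the chair to 0.61 Å in the transition structure and to 0.77 Å in the twist-boat. Next, read the atoms that carry the substituents. The total of the bond angles around N1 goes from about 335° in the chair to 346° in the transition state and to about 335° in the twist-boat. The sum of the three bond angles at N3 reads 337° at the saddle point, against about 340° in the chair and about 340° in the twist-boat. The second half of your question is answered in energies. Barriers start from the first minimum, as gas-phase electronic energy, unless noted. The ring must make a climb of 13.6 kcal/mol in electronic energy to the saddle point, and the same step carries a barrier of 13.3 kcal/mol in free energy at 298 K, Grimme's treatment of low modes. The path was traced from a single initial conformer. The guess of 10.5 kcal/mol for the barrier in electronic energy was 3.1 kcal/mol too low. The potential imitates ωB97M-V in def2-TZVPD.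

Now turn to where the step finishes. The step ends 8.2 kcal/mol above its start in electronic energy. In free energy at 298 K, end minus start is 8.0 kcal/mol. That leaves 5.4 kcal/mol in electronic energy for the reverse step. The guess for end minus start in electronic energy, 6.0 kcal/mol, ended up 2.2 kcal/mol too low. The step ends short of the other chair, which was left out.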